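A methyl group and a propyl group sit on the ring of the left-hand molecule, each right beside a carbon that reacts, as this drawing of the step lets you see: `CCC[C:6]1=[CH:4][CH2:11][C:3](C)=[CH:2][CH2:7]1>>CCC[c:6]1[cH:4][cH:11][c:3](C)[cH:2][cH:7]1.[H][H]`. The step drawn here, read from left to right, is a loss of dihydrogen from a cyclohexa-1,4-diene to an arene. Which carbons react? C11 and C7, the two ring carbons that carry two hydrogens each. The methyl group stands on C3, a direct neighbour of C11, and the propyl group stands on C6, a direct neighbour of C7. What are the other neighbours? C4 is bonded to C11 and C2 is bonded to C7, and each of these two carbons has one hydrogen. The diene has its double bonds between C4 and C6 and between C2 and C3. Each reacting carbon has one end of each double bond beside it. How far apart are C11 and C7? They stand opposite each other in the six-membered ring, with two carbons on each path between them. What is gone on the product side? The C11-H11 bond breaks and the C7-H7 bond breaks. What is new? The H11-H7 bond forms, joining one hydrogen from each of those carbons. The right-hand side holds two separate molecules: dihydrogen, and the arene, a benzene ring with its methyl and propyl groups para to each other. Both levels are run on one set of geometries, from B3LYP-D3(BJ)/def2-SVP; the comparison is of electronic energies in the gas phase; reaction energies are differences between the separate, relaxed molecules of the two sides. At B3LYP/def2-SVP this step's reaction energy is -1.3 kcal/mol; at B3LYP-D3(BJ)/def2-SVP it is 0.1 kcal/mol: a shift of +1.4 kcal/mol; the reaction energy's sign turns between the two levels. In this class, with 117 steps counted, the shift has its median at +1.3 kcal/mol; +1.2 kcal/mol to +1.9 kcal/mol holds eight of ten; this step is among those counted and lies inside that span. Given a further step of the class, add 1.3 kcal/mol to its reaction energy at B3LYP/def2-SVP to estimate the one at B3LYP-D3(BJ)/def2-SVP, give or take 0.6 kcal/mol, that span's farthest reach from its median; the margin tells how well the one level can stand in for the other in this class, not how accurate either is. On this step: -1.3 kcal/mol plus 1.3 kcal/mol gives 0.0 kcal/mol; the calculation at B3LYP-D3(BJ)/def2-SVP has 0.1 kcal/mol, a gap of 0.1 kcal/mol, inside the margin.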